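The forecaster could see the structures and which bonds change, and it could not see any number from the calculation. The step as drawn: `[Br:9][CH2:3]CCC[N:6]1[C@H](SC)NC(=C([C@@H]1c1c(nn(c1)-c1ccccc1)-c1ccc(cc1)F)C(OCC)=O)C>>CC1=C([C@@H]([N+:6]2([C@@H](N1)SC)[CH2:3]CCC2)c1c(-c2ccc(cc2)F)nn(c1)-c1ccccc1)C(=O)OCC.[Br-:9]`

This is a cyclisation in which an amine expels bromide from its own chain.

What do the structures show? The chain on N6 has four carbons, and its terminal carbon C3 bears Br9. N6-C3 forms and C3-Br9 breaks. The product holds a new five-membered ring with a positive charge on its nitrogen, beside a bromide anion.

How high should the barrier be? The forecaster reasoned that two neutral groups would become an ion pair in the gas phase, and it judged that separating those charges would be the main cost. It expected several features to lower the barrier: the closure within one molecule, bromide as a good leaving group, a large framework that could cushion the departing anion, and a tertiary nitrogen able to carry positive charge. It expected the two substituted carbons flanking N6 to raise the barrier, and it thought that the sulfur-bearing carbon would weaken the lone pair somewhat. A perfectly linear attack should be out of reach for this closure. From that balance the forecaster inferred a figure for the barrier.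

What should the transition state look like? The forecaster expected a strongly stretched C3-Br9 there, since the charge would need support. It reasoned that N6-C3 should be fairly short, since bonding from nitrogen would have to compensate for the departing anion.

How high is the barrier in the calculation? The neural network potential OrbMol v2 supplied energies and coordinates. The scale is gas-phase electronic energy, from the minimum on the reactant side. The step has a barrier of 25.6 kcal/mol. The blind forecast of 28.0 kcal/mol for the barrier lies 2.4 kcal/mol over the calculated value. The path was traced from one starting conformer.

And the energy of the whole step? Next comes a -2.5 kcal/mol reaction energy, from the first minimum to the last, the products staying together as an ion pair.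

How far have the two bonds changed at the transition state? GFN2-xTB provided the bond orders, of Wiberg's kind. On that scale the calculation shows an N6-C3 bond order of 0.32 at the transition state and a C3-Br9 bond order of 0.54.

Now for N6-C3, the forming bond. The optimised structures give N6-C3 at 1.52 Å at the path's end and N6-C3 measuring 2.04 Å at the transition state. The forecast of 2.02 Å for N6-C3 is 0.02 Å shorter than the calculated value.

Then C3-Br9, the bond that breaks. The computed geometries have C3-Br9 at 1.95 Å at the start of the path and C3-Br9 measuring 2.54 Å at the saddle. The guess of 2.60 Å for C3-Br9 is 0.06 Å longer than the calculated value. The potential mimics ωB97M-V with def2-TZVPD.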